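`O=[S@@:9]1[CH2:3][CH:4]=[CH:1][C@H:2](C(F)F)[O:7]1`

This case turns on a six-membered ring that holds a sulfur and an oxygen side by side. S9 carries an exocyclic oxygen and is bonded to the ring oxygen O7 and to the methylene carbon C3. O7 is bonded in turn to C2, which bears the difluoromethyl group, and C2 is joined to C1. C1 and C4 share the one carbon-carbon double bond of the ring, and C4 is bonded to C3. C3 carries hydrogens alone. Both C2 and S9 are drawn as stereocentres.

The step as drawn is `O=[S@@:9]1[CH2:3][CH:4]=[CH:1][C@H:2](C(F)F)[O:7]1>>O=[S:9]=[O:7].FC(F)/[CH:2]=[CH:1]/[CH:4]=[CH2:3]`. The step drawn here, read from left to right, is a retro-hetero-Diels-Alder loss of sulfur dioxide from a sultine to a diene.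

Reading the two sides against each other, C3-S9 and C2-O7 break. On the carbon side, C3-C4 rises to a double bond, C1-C2 rises to a double bond and C4-C1 drops to a single bond. O7-S9 rises to a double bond in the departing sulfur dioxide. The drawn diene has a trans double bond between C1 and C2, with the difluoromethyl group on C2.

What the drawing leaves open is the height of the path, the place of its transition state and the extent of bond change there. Barriers are counted from the minimum at the reactant end of the path; unless something else is named they are given in electronic energy, in the gas phase, at B3LYP-D3(BJ)/def2-SVP. Bond orders are Wiberg bond orders in the IAO basis.

The bonds to watch along the path are C3-S9 and C2-O7, the two that the drawing has breaking. In the calculation, at 23% of the stretch of the path in which the bonds change the electronic energy at B3LYP-D3(BJ)/def2-SVP in the gas phase is 12.8 kcal/mol above the minimum at the reactant end of the path, with C3-S9 at 2.11 Å (bond order 0.64), C2-O7 at 1.64 Å (0.76). The path has a single stage.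

Where does the transition state lie? The transition state comes at 44% of the stretch of the path in which the bonds change. How far have the two breaking bonds changed at that point? The two breaking bonds have made 54% of their change in bond order at the transition state, on average: by that measure (under 40% early, over 60% late) it is central; where it lies on the way, in per cent of the stretch, is another measure. At the transition state the reacting atoms form a ring of six atoms, and the shape is endo.

How high does it stand? The climb comes out as a 20.0 kcal/mol barrier in electronic energy above the minimum at the reactant end of the path at B3LYP-D3(BJ)/def2-SVP in the gas phase. Beside it stands a 23.5 kcal/mol barrier in electronic energy above the minimum at the reactant end of the path at ωB97M-V/def2-TZVP//B3LYP-D3(BJ)/def2-SVP in the gas phase.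

On the far side of the transition state, the atoms to look at are again C3 and S9, and C2 and O7. At 75% of the stretch of the path in which the bonds change the electronic energy at B3LYP-D3(BJ)/def2-SVP in the gas phase is 14.1 kcal/mol above the minimum at the reactant end of the path, with C3-S9 at 2.55 Å (bond order 0.17), C2-O7 at 2.30 Å (0.12).

At 75% of that stretch the path is not yet at its end: the energy there lies 6.7 kcal/mol above the minimum at the product end of the path. The calculation gives a 7.4 kcal/mol reaction energy in electronic energy between the minima at the two ends of the path at B3LYP-D3(BJ)/def2-SVP in the gas phase.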